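`C[C:9](C)=[CH:6]N.C[CH2:3][O:7]N`

Read the groups on the reacting atoms straight off the drawing: you find two methyl groups on C9, an amino group on C6, a methyl group on C3 and an amino group on O7, in `C[C:9](C)=[CH:6]N.C[CH2:3][O:7]N>>C[C:9](C)([CH:6](N)[O:7]N)[CH2:3]C`. In this step, as in every member of its class, a carbon-carbon bond forms, a carbon-oxygen bond forms, a carbon-oxygen bond breaks and a carbon-carbon double bond becomes a single bond; the members are steps that start from two molecules, all from a public data set and recomputed here. The sorting looks at the changing bonds and at which of them share an atom, at nothing beyond in the molecules; the members hold up to 10 non-hydrogen atoms. What are the two molecules, then? One is built round a carbon-carbon double bond between C9 and C6. C9 bears its two methyl groups and no hydrogen, while C6 bears one hydrogen beside its amino group. The other is an ethyl group on an oxygen: C3 is the methylene end of that ethyl group, bonded to O7, and O7 is bonded in turn to the nitrogen of an amino group. Which bonds must change? You can name them all from the drawing. C3-O7 breaks, and that parts the ethyl group from the oxygen. C3-C9 forms, a new carbon-carbon bond. O7-C6 forms, a new carbon-oxygen bond. C9-C6 drops to a single bond. Where do these four bonds lie? At the saddle point the reacting atoms C3, C9, C6 and O7 form a ring of four atoms, and each of the four bonds is one side of it. And what is new in the product? It is a single molecule in which C9 has four carbon neighbours and C6 bears both a nitrogen and an oxygen. In this class two molecules meet at the saddle point; level, geometries and harmonic frequencies: B3LYP-D3(BJ)/def2-SVP; ideal gases, 298.15 K, 1 atm each; barriers count from the separated molecules. A Gibbs free energy of activation adds to the electronic barrier the changes in zero-point energy, thermal enthalpy and, times minus the temperature, entropy. In free energy the barrier of this step reads 76.5 kcal/mol, in electronic energy 65.3 kcal/mol: they differ by the correction, +11.2 kcal/mol. Two molecules become one unit at the saddle point, so free motion turns into vibration: the entropy term alone comes to +12.5 kcal/mol. In the 170 steps counted for this class the median correction is +12.6 kcal/mol, four in five from +9.8 kcal/mol to +14.2 kcal/mol; this step's correction lies inside that range. The rule to carry over: electronic barrier plus 12.6 kcal/mol gives the barrier in free energy, within 2.8 kcal/mol for at least four in five counted steps. For this step the sum is 77.9 kcal/mol, the computed barrier 76.5 kcal/mol: a gap of 1.4 kcal/mol, inside the margin. On the same geometries the more reliable ωB97M-V/def2-TZVP gives this step an electronic barrier of 75.7 kcal/mol.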